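In `C[C-:9]([CH:5]=[CH2:8])[N+:6](C)=[CH2:7]>>C[C:9]1=[CH:5][CH2:8][CH2:7][N:6]1C` the one bond to be made is C7-C8, and no pair of bonded atoms is parted. The step drawn here, read from left to right, is a 1,5-electrocyclisation of a C-vinyl azomethine ylide. The reactant is an open-chain species with two formal charges, a negative one on C9 and a positive one on N6. C9 bears a methyl group and a vinyl group, whose double bond is C5-C8, with C8 as its methylene end. N6 bears a methyl group and is double-bonded to C7, a further methylene end. The product is a neutral five-membered ring made up of N6, C9, C5, C8 and C7. C5-C8 drops to a single bond, N6-C7 drops to a single bond, and C9-C5 rises to a double bond. In the product, C7 and C8 are neighbouring methylene groups, and N6 is an uncharged amine nitrogen joined to three carbons. Electronic energies in the gas phase are used throughout; each reaction energy is taken between the reactant and the product, each at its lowest located minimum; one set of geometries, optimised at B3LYP-D3(BJ)/def2-SVP, serves both levels. This step's reaction energy is -38.2 kcal/mol at B3LYP-D3(BJ)/def2-SVP and -46.1 kcal/mol at ωB97M-V/def2-TZVP; the shift is -7.9 kcal/mol. Within the class, over 124 counted steps, the median shift is -6.4 kcal/mol and eight of ten fall between -8.1 kcal/mol and -3.9 kcal/mol; this step, one of those counted, lies inside that span. For a further step of this class, the class's rule gives that step's reaction energy at ωB97M-V/def2-TZVP as the one at B3LYP-D3(BJ)/def2-SVP less 6.4 kcal/mol, allowing 2.5 kcal/mol, as far as that span reaches from the median; it is the shift's spread that the margin measures: how near either level comes to the true value is another matter. Worked on this step, -38.2 kcal/mol less 6.4 kcal/mol makes -44.6 kcal/mol; at ωB97M-V/def2-TZVP the calculation gives -46.1 kcal/mol, 1.5 kcal/mol away, inside the margin.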